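A methyl group and a chlorinated benzene ring stand next to the reacting atoms in `[CH3:3][OH:4].C/[N:6]=[CH:5]/c1ccc(Cl)cc1>>[CH2:3]=[O:4].C[NH:6][CH2:5]c1ccc(Cl)cc1`. As drawn, from left to right, this step is an uncatalysed transfer of two hydrogens from an alcohol to an imine.

What does the alcohol bring? It is methanol, `[CH3:3][OH:4]`. Its carbon C3 bears H3, two further hydrogens and O4, and it has no carbon neighbour. O4 bears H4.

What stands at the reacting atoms of the imine? In `C/[N:6]=[CH:5]/c1ccc(Cl)cc1`, C5 and N6 are joined by a double bond. C5 bears one hydrogen and the benzene ring, which carries its chlorine para to C5. N6 bears the methyl group and has no hydrogen.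

Which bonds change? H3-C3 breaks at the carbon of the alcohol, and O4-H4 breaks at its oxygen. H3-C5 forms at the imine carbon, and H4-N6 forms at the imine nitrogen. C3-O4 rises to a double bond, and C5-N6 drops to a single bond. The methyl group on N6 and the chlorine on the ring take part in none of these changes as drawn.

What is new in the products? The alcohol has become formaldehyde, `[CH2:3]=[O:4]`, with a new double bond between C3 and O4; C3 now bears two hydrogens, and O4 bears none. The imine has become the secondary amine `C[NH:6][CH2:5]c1ccc(Cl)cc1`, in which C5 now bears two hydrogens beside its ring and N6 bears the former H4 beside its methyl group. No bond between carbon, nitrogen or oxygen atoms joins the two product molecules.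

Gas phase, electronic energies, barriers from the separated molecules; the geometries come from B3LYP-D3(BJ)/def2-SVP. From B3LYP/def2-SVP to B3LYP-D3(BJ)/def2-SVP this step's barrier goes from 27.7 kcal/mol to 21.3 kcal/mol: by -6.4 kcal/mol. The 62 steps of its class computed alike show -6.7 kcal/mol in the median for that change, eight of ten between -8.2 kcal/mol and -5.8 kcal/mol: this step lies inside that span. The barrier at B3LYP/def2-SVP with the class's median added came within 1.5 kcal/mol of the barrier at B3LYP-D3(BJ)/def2-SVP in eight of ten or more of these steps: allow for as much on a next step of the class. On this step itself 27.7 kcal/mol with the median added gives 21.0 kcal/mol, 0.3 kcal/mol from the 21.3 kcal/mol at B3LYP-D3(BJ)/def2-SVP: within that allowance; taken as it is, the barrier at B3LYP/def2-SVP misses that at B3LYP-D3(BJ)/def2-SVP by 6.4 kcal/mol; this step is one of the 62 steps counted. With the geometries unchanged, a better level, ωB97M-V/def2-TZVP, gives this step a barrier of 31.6 kcal/mol.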